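The question is how high the barrier is for the step `C[C@@:1]12[N:7]=[N:8][C@@H:2](C(C3CC3)=[CH:9]1)[N:3]=[N:4]2>>C[c:1]1[n:7][n:8][cH:2]c(C2CC2)[cH:9]1.[N:3]#[N:4]`, and how far that number differs from one level of theory to the next.

C1 carries a methyl group and C2 a hydrogen, and the two are the bridgeheads of the bicycle. The ring carbon next to C2 bears the cyclopropyl group and is double-bonded to C9, which is joined to C1. Three bridges of two atoms link the bridgeheads: N7 and N8, N3 and N4, and C9 with the carbon that bears the cyclopropyl group. Each bridge holds a double bond. Two bonds break, C1-N4 and N3-C2, and N3 and N4 leave as one molecule. What remains is a six-membered ring of C1, N7, N8, C2, the cyclopropyl-bearing carbon and C9, with the methyl group still on C1. As drawn, from left to right, this step is a retro-Diels-Alder loss of dinitrogen from the bicyclic adduct of an azine and an alkyne.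

Two things are open. How high does the saddle point stand above the reactant, and what is the reaction energy? And what do these two numbers come to at other levels?

The saddle point and the minima on both sides were optimised at B3LYP-D3(BJ)/def2-SVP, and every other level here is a single point on those geometries. The setting, unless another is named: electronic energy, B3LYP-D3(BJ)/def2-SVP, the gas phase, with a barrier measured from the reactant at its lowest located minimum. For `C[C@]12C=C(C3CC3)[C@H](N=N1)N=N2` the calculation finds a barrier that comes to 1.2 kcal/mol above the reactant at its lowest located minimum, in electronic energy at B3LYP-D3(BJ)/def2-SVP in the gas phase. The way to `Cc1cc(C2CC2)cnn1` and `N#N` has a reaction energy of -59.5 kcal/mol between the separate, relaxed molecules of the two sides, in electronic energy at B3LYP-D3(BJ)/def2-SVP in the gas phase.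

What comes out when the functional stays and the basis set is another one? The step has a barrier that comes to 1.1 kcal/mol above the reactant at its lowest located minimum, in electronic energy at B3LYP-D3(BJ)/6-31G(d)//B3LYP-D3(BJ)/def2-SVP in the gas phase. Its two sides are set apart by a reaction energy of -57.8 kcal/mol between the separate, relaxed molecules of the two sides, in electronic energy at B3LYP-D3(BJ)/6-31G(d)//B3LYP-D3(BJ)/def2-SVP in the gas phase. With B3LYP-D3(BJ)/def2-SVP as the reference, B3LYP-D3(BJ)/6-31G(d)//B3LYP-D3(BJ)/def2-SVP moves the barrier, counted from the reactant at its lowest located minimum, by no more than 0.1 kcal/mol, in electronic energy in the gas phase: the two values count as about the same.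

Now the basis set stays and the functional is another one, at M06-2X/6-31G(d). The step has a barrier that comes to 2.0 kcal/mol above the reactant at its lowest located minimum, in electronic energy at M06-2X/6-31G(d)//B3LYP-D3(BJ)/def2-SVP in the gas phase. Its two sides are set apart by a reaction energy of -58.9 kcal/mol between the separate, relaxed molecules of the two sides, in electronic energy at M06-2X/6-31G(d)//B3LYP-D3(BJ)/def2-SVP in the gas phase. With B3LYP-D3(BJ)/def2-SVP as the reference, M06-2X/6-31G(d)//B3LYP-D3(BJ)/def2-SVP moves the barrier, counted from the reactant at its lowest located minimum, by no more than 0.8 kcal/mol, in electronic energy in the gas phase: the two values count as about the same.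

Two levels share the next basis set, PBE0-D3(BJ)/def2-TZVP and ωB97M-V/def2-TZVP. Taking them in that order, the calculation has a barrier that comes to 2.2 kcal/mol above the reactant at its lowest located minimum, in electronic energy at PBE0-D3(BJ)/def2-TZVP//B3LYP-D3(BJ)/def2-SVP in the gas phase. The reaction there is given by a reaction energy of -54.2 kcal/mol between the separate, relaxed molecules of the two sides, in electronic energy at PBE0-D3(BJ)/def2-TZVP//B3LYP-D3(BJ)/def2-SVP in the gas phase. With B3LYP-D3(BJ)/def2-SVP as the reference, PBE0-D3(BJ)/def2-TZVP//B3LYP-D3(BJ)/def2-SVP moves the barrier, counted from the reactant at its lowest located minimum, by no more than 1.0 kcal/mol, in electronic energy in the gas phase: the two values count as about the same. The second of the pair yields a barrier that comes to 2.1 kcal/mol above the reactant at its lowest located minimum, in electronic energy at ωB97M-V/def2-TZVP//B3LYP-D3(BJ)/def2-SVP in the gas phase. For the reaction it yields a reaction energy of -61.4 kcal/mol between the separate, relaxed molecules of the two sides, in electronic energy at ωB97M-V/def2-TZVP//B3LYP-D3(BJ)/def2-SVP in the gas phase. With B3LYP-D3(BJ)/def2-SVP as the reference, ωB97M-V/def2-TZVP//B3LYP-D3(BJ)/def2-SVP moves the barrier, counted from the reactant at its lowest located minimum, by no more than 0.9 kcal/mol, in electronic energy in the gas phase: the two values count as about the same.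

One level remains, ωB97X-D/6-311+G(d,p), with a basis set of its own. What does it give for the same saddle point? The answer is a barrier that comes to 2.3 kcal/mol above the reactant at its lowest located minimum, in electronic energy at ωB97X-D/6-311+G(d,p)//B3LYP-D3(BJ)/def2-SVP in the gas phase. For the reaction the calculation has a reaction energy of -61.0 kcal/mol between the separate, relaxed molecules of the two sides, in electronic energy at ωB97X-D/6-311+G(d,p)//B3LYP-D3(BJ)/def2-SVP in the gas phase. With B3LYP-D3(BJ)/def2-SVP as the reference, ωB97X-D/6-311+G(d,p)//B3LYP-D3(BJ)/def2-SVP gives a barrier, counted from the reactant at its lowest located minimum, that is 1.1 kcal/mol higher, in electronic energy in the gas phase.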